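`[H]/[N:7]=[C:9](/[C:5](O)=[CH:6]\C)[N:2](C)C`

A dimethylamino group sits on C9 and a hydroxyl group on the neighbouring C5 in the reaction as drawn: `[H]/[N:7]=[C:9](/[C:5](O)=[CH:6]\C)[N:2](C)C>>C[CH:6]([C:5](O)=[C:9]=[NH:7])[N:2](C)C`. A carbon-nitrogen bond forms, a carbon-nitrogen bond breaks, a carbon-carbon single bond becomes a double bond and a carbon-carbon double bond becomes a single bond: this pattern the step shares with the other members of its class, steps that start from one molecule, all from two public data sets, all recomputed at one level. The sorting looks at the changing bonds and at which of them share an atom, at nothing beyond in the molecule; the members hold up to 9 non-hydrogen atoms. The reactant is an amidine in which C9 holds three neighbours: N2, the nitrogen of the dimethylamino group; N7, doubly bonded to C9 and bearing one hydrogen; and C5. Besides its hydroxyl group, C5 has a double bond to C6, which bears one hydrogen and a methyl group. N2 stands on C9, and C6 lies two bonds from C9 through C5. In the step, N2-C9 breaks and the new bond N2-C6 forms. C5-C6 drops to a single bond, and C9-C5 rises to a double bond. At the saddle point N2, C9, C5 and C6 form a ring of four members, and N7 lies outside it. The product is new at two carbons: C6 now bears the dimethylamino group beside its hydrogen and methyl group, and C9 now bears a double bond to each of C5 and N7, which makes the product a ketenimine. B3LYP-D3(BJ)/def2-SVP, gas phase, for energies, geometries and harmonic frequencies alike; in this class one molecule passes through the saddle point, and both barriers count from the minimum at the reactant end of the path. The energy that vibrations keep at absolute zero, the zero-point energy, differs between starting point and saddle point: that difference is added to the electronic barrier. With zero-point energy the barrier of this step reads 68.2 kcal/mol, in electronic energy 70.8 kcal/mol: they differ by the correction, -2.6 kcal/mol. Counted over 165 of the class's steps, the correction has a median of -1.8 kcal/mol; the middle four fifths reach from -2.9 kcal/mol to -1.1 kcal/mol; the step told here lies inside that range. The rule to carry over: electronic barrier less 1.8 kcal/mol gives the barrier with zero-point energy, within 1.1 kcal/mol for at least four in five counted steps. On this step the rule predicts 69.0 kcal/mol, the calculation finds 68.2 kcal/mol, 0.8 kcal/mol away, inside the margin.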